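`[CH:6]#[N+:1][CH2-:7].Cc1ccc(C[C:5]#[CH:3])cc1`

Let's begin with what you can read straight off the drawing, so look at the atoms that will react and at what each one carries. In the three-atom chain, C6 carries a single hydrogen and sits at one end, joined by a triple bond to N1. N1 in the middle bears the formal positive charge. C7 at the other end is a methylene carbon with the formal negative charge. In the alkyne, C3 is the terminal carbon and carries a hydrogen. Its neighbour C5 carries a methylene link to a benzene ring, and that ring has a methyl group para to the link. Here is the reaction as drawn: `[CH:6]#[N+:1][CH2-:7].Cc1ccc(C[C:5]#[CH:3])cc1>>Cc1ccc(C[C:5]2=[CH:3][CH:6]=[N:1][CH2:7]2)cc1`. The step drawn here, read from left to right, is a 1,3-dipolar cycloaddition of a nitrile ylide to an alkyne.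

Now compare the two sides. The product contains a five-membered ring. You walk around that ring through C5, C3, C6, N1 and C7. Two bonds form, C6-C3 and C7-C5, and you can see that the hydrogen on C3 and the hydrogen on C6 stay where they are. The aryl-bearing methylene link stays on C5. C3-C5 and C6-N1 are each drawn triple on the left and double on the right.

You need two conventions for everything that comes next. Barriers are counted from the complex of the two partners; unless something else is named they are given in electronic energy, in the gas phase, at B3LYP-D3(BJ)/def2-SVP. In addition, charges are IAO charges and bond orders are Wiberg bond orders in the IAO basis.

Where does the transition state lie? The transition state lies at 26% of the stretch of the path in which the bonds change. Look now at the atom pairs C6 with C3 and C7 with C5. At 25% of the stretch of the path in which the bonds change the electronic energy at B3LYP-D3(BJ)/def2-SVP in the gas phase is 11.8 kcal/mol above the complex of the two partners, with C6-C3 at 2.44 Å (bond order 0.22), C7-C5 at 2.48 Å (0.20).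

How high is the barrier? The calculation gives an 11.8 kcal/mol barrier in electronic energy above the complex of the two partners at B3LYP-D3(BJ)/def2-SVP in the gas phase. Beside it stands a 13.5 kcal/mol barrier in electronic energy above the complex of the two partners at ωB97M-V/def2-TZVP//B3LYP-D3(BJ)/def2-SVP in the gas phase.

How far have the two new bonds come at the transition state? The two forming bonds have made 21% of their change in bond order at the transition state, on average: by that measure (under 40% early, over 60% late) it is early; where it lies on the way, in per cent of the stretch, is another measure. And which of the two has come further there? At the transition state, C7-C5 and C6-C3 are about equally far along. What about the whole stretch: do you see one bond and then the other, or both at once? Along the path C7-C5 and C6-C3 change together. The path runs in one stage.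

Go back to C6-C3 and C7-C5 once more, now in the ring that the drawing promised you. At 98% of the stretch of the path in which the bonds change the electronic energy at B3LYP-D3(BJ)/def2-SVP in the gas phase is 75.6 kcal/mol below the complex of the two partners, with C6-C3 at 1.60 Å (bond order 1.03), C7-C5 at 1.63 Å (0.96). At 98% of that stretch the path is not yet at its end: the energy there lies 12.5 kcal/mol above the minimum at the product end of the path. The step as a whole has a reaction energy in electronic energy between the minima at the two ends of the path at B3LYP-D3(BJ)/def2-SVP in the gas phase that comes to -88.1 kcal/mol.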